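`O=C(c1cc[c:1]([N+:6]#[C-:4])cc1)C(F)(F)F`

Which bonds among C1, C4 and N6 have to be made and broken in `O=C(c1cc[c:1]([N+:6]#[C-:4])cc1)C(F)(F)F>>O=C(c1cc[c:1]([C:4]#[N:6])cc1)C(F)(F)F`? As drawn, from left to right, this step is a rearrangement of an isocyanide to a nitrile.

On the product side, C1-C4 is the new bond. C1-N6 breaks.

What is the molecule on the left? The reactant `[C-:4]#[N+:6][c:1]1ccc(C(=O)C(F)(F)F)cc1` is a benzene ring with two groups at opposite ring positions. One is the isocyano group: the ring carbon C1 carries N6, and a triple bond joins N6 to the terminal carbon C4. As drawn, N6 bears a positive formal charge and C4 a negative one. The other group is a carbonyl, whose carbon is bound to the ring, to oxygen and to a trifluoromethyl group.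

What is the molecule on the right? The product `[N:6]#[C:4][c:1]1ccc(C(=O)C(F)(F)F)cc1` has the cyano group on the ring: C1 carries C4, and a triple bond joins C4 to the terminal nitrogen N6. Its drawing shows no formal charge on either atom.

What surrounds the reacting ring atom? C1 has two ring carbons as neighbours and carries no hydrogen. The third partner of C1 is N6 on the left and C4 on the right.

The geometries come from B3LYP-D3(BJ)/def2-SVP and stay the same at both levels; the comparison is of electronic energies in the gas phase; a reaction energy is the difference between the reactant and the product, each at its lowest located minimum.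

The reaction energy of this step is -18.5 kcal/mol at B3LYP-D3(BJ)/def2-SVP, -18.8 kcal/mol at ωB97M-V/def2-TZVP: a shift of -0.3 kcal/mol.

Among the 192 steps counted for this class, shifts run from -0.6 kcal/mol to -0.3 kcal/mol in eight cases of ten, with a median of -0.5 kcal/mol; among those counted, this step lies at the upper end of that span.

As to a further step of the class, take 0.5 kcal/mol off its reaction energy at B3LYP-D3(BJ)/def2-SVP to estimate the one at ωB97M-V/def2-TZVP, allowing 0.2 kcal/mol, as far as that span reaches from the median; that margin is on the change of level alone.

This step by the rule: -18.5 kcal/mol less 0.5 kcal/mol comes to -19.0 kcal/mol; the calculation at ωB97M-V/def2-TZVP has -18.8 kcal/mol, 0.2 kcal/mol away, inside the margin.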